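What could the forecaster see, and what not? It saw the reactant `O=[CH:2][O:9]/[CH:3]=[CH:7]\[CH3:1]`, the product `O=[CH:2][CH2:1][CH2:7][CH:3]=[O:9]`, the list of bonds that change, and the method; it saw no number from the calculation. The drawn structures say this much to anyone. C1-H1 breaks and C7-H1 forms. C2-O9 breaks and C2-C1 forms. C7-C3 drops to a single bond, and C3-O9 rises to a double bond. The reacting atoms make a ring of six at the transition state, and the product is one molecule.

What has to be known to estimate the barrier? The forecaster reasoned that the hydrogen would move only to a neighbouring carbon and would have to bridge two carbons bonded to each other. It thought that a shift of this kind should be costly in itself. The forecaster argued that the carbon-oxygen single bond of the formate should be hard to cleave with no acid or nucleophile at hand, and that the methyl carbon should have no activation beyond being allylic. It expected some help from an electrophilic formyl carbon and from the new carbonyl group at C3. From these points the forecaster concluded that the barrier should be very high.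

What has to be known for the geometry? The forecaster pictured H1 bridging C1 and C7, so it expected C1-H1 to be stretched beyond a normal bond without being broken. It expected C2-O9 to be much elongated, because it thought the formyl carbon would have to pyramidalise toward C1 while releasing the oxygen. The forecaster reasoned that all changing bonds would be about equally advanced and that the energy released would be mild, so it expected a central transition state.

Now the geometry itself. In the reactant the calculation gives C1-H1 measuring 1.10 Å in the reactant as the data set optimised it and C2-O9 measuring 1.37 Å. The saddle point shows 1.24 Å for C1-H1 and 1.89 Å for C2-O9 and 1.33 Å for C7-H1 and 2.10 Å for C2-C1 at the transition state. For the two new bonds the product has C7-H1 measuring 1.10 Å in the product as the data set optimised it and C2-C1 measuring 1.52 Å.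

Lengths alone do not tell what share of its change each bond has made; what does? A convention is needed for that: the bond orders are of Wiberg's kind, in the IAO basis and the charges are IAO charges, at B3LYP-D3(BJ)/def2-SVP on the data set's geometries. For the two breaking bonds, the bond order of C1-H1 at the transition state, 0.44, and that of C2-O9, 0.43, are about the same. For the two forming bonds, the bond order of C2-C1 at the transition state, 0.42, is larger than that of C7-H1, 0.36. In shares of the change, C1-H1 has made 54% of its change in bond order at the transition state, and C2-O9 has made 60% of its change in bond order. On the forming side, C7-H1 has made 39% of its change in bond order, and C2-C1 has made 42% of its change in bond order. By these shares the bonds are less evenly advanced than the forecaster expected, with the breaking bonds ahead of the forming ones. Averaged, the four forming and breaking bonds have made 49% of their change in bond order on average. The two bonds that only shift in order show a bond order of 1.41 for C7-C3 and a bond order of 1.41 for C3-O9.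

Where does the charge sit on the migrating hydrogen? The calculation gives 0.16 e on H1 in the reactant as the data set optimised it, against 0.33 e on H1 at the transition state. For the formyl carbon it gives 0.39 e on C2 in the reactant as the data set optimised it, against 0.28 e on C2 at the transition state.

How high is the barrier, and by what convention is it stated? For the energies, barriers are counted from the reactant as the data set optimised it; unless something else is named they are given in electronic energy, in the gas phase, at B97-D3/def2-mSVP. The saddle point and the energies at B97-D3/def2-mSVP come from the data set of Grambow, Pattanaik and Green, which checked that the motion of the imaginary mode fits the bonds that change and reports no path followed down from the saddle point; ours, on the data set's geometries, are the bond orders, the charges and any energy named at B3LYP-D3(BJ)/def2-SVP. The data set lists this step in the opposite direction: the side told here as the reactant is the one that it lists as the product, and the barrier told here is counted from the data set's own energies of the saddle point and of that side. The calculation gives a barrier in electronic energy at B97-D3/def2-mSVP in the gas phase (above the reactant as the data set optimised it) that comes to 90.3 kcal/mol. Between the two sides it gives a reaction energy of -0.9 kcal/mol in electronic energy at B97-D3/def2-mSVP in the gas phase (between the two sides as the data set optimised them). For the way back it gives a reverse barrier in electronic energy at B97-D3/def2-mSVP in the gas phase (above the product as the data set optimised it) that comes to 91.2 kcal/mol.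

There remain the verdicts, item by item. On the breaking bond to hydrogen: the blind forecast of 1.38 Å for C1-H1 at the transition state was 0.14 Å too long, which counts as a hit. On the breaking carbon-oxygen bond: the forecast of 1.95 Å for C2-O9 was 0.06 Å too long, which counts as a hit. On the character of the saddle point: the blind forecast that the transition state would be central holds: this is a central transition state. On the barrier: the blind forecast of 68.0 kcal/mol for the barrier in electronic energy at B97-D3/def2-mSVP in the gas phase (above the reactant as the data set optimised it) was 22.3 kcal/mol too low.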